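`C=CC[N+:6](=[CH2:1])[O-:4].C1CC1[CH:3]=[CH2:8]>>C=CC[N:6]1[CH2:1][CH2:8][C@H:3](C2CC2)[O:4]1`

`C=CC[N+:6](=[CH2:1])[O-:4].FC(F)(F)[CH:3]=[CH2:8]>>C=CC[N:6]1[CH2:1][CH2:8][C@H:3](C(F)(F)F)[O:4]1`

As drawn, from left to right, either reaction is a 1,3-dipolar cycloaddition of a nitrone to an alkene.

The cyclopropyl member and the trifluoromethyl member share their dipole, the nitrone `C=CC[N+:6](=[CH2:1])[O-:4]`, in which the methylene carbon C1 is doubly bonded to N6; N6, formally positive, also bears the formally negative oxygen O4 and an allyl group. The terminal double bond of that allyl group takes no part in either reaction as drawn and stands unchanged in the products. The partner in each case is a terminal alkene, with the methylene carbon C8 doubly bonded to the methine carbon C3. In both reactions two bonds form: C1-C8 joins the carbon end of the dipole to the methylene end of the alkene, and O4-C3 joins the oxygen of the dipole to the substituted alkene carbon. No bond breaks as drawn; C1-N6 drops to a single bond, and C8-C3 drops to a single bond. The one group that is changed stands on C3: a cyclopropyl ring in the cyclopropyl member, a trifluoromethyl group in the trifluoromethyl member. That places it directly on an atom of the new O4-C3 bond. Each product is a neutral isoxazolidine, a saturated five-membered ring running through O4, N6, C1, C8 and C3, with the allyl group on N6 and the varied group on the stereocentre C3.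

The level B3LYP-D3(BJ)/def2-SVP and the gas phase apply to every barrier here; at 1.0 kcal/mol or less a gap counts as too close to call; for either member a barrier is the height above the separated molecules; one set of geometries, from B3LYP-D3(BJ)/def2-SVP, serves both kinds of energy, and the harmonic frequencies come from there too; the zero-point-corrected energy is the electronic energy plus the zero-point energy of the harmonic vibrations.

The barriers in electronic energy are 6.4 kcal/mol for the cyclopropyl member and 3.2 kcal/mol for the trifluoromethyl member; the gap is 3.2 kcal/mol, and the lower barrier is the trifluoromethyl member's.

In the zero-point-corrected energy the barrier is 7.8 kcal/mol for the cyclopropyl member and 4.8 kcal/mol for the trifluoromethyl member, a gap of 3.0 kcal/mol with the trifluoromethyl member as the lower.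

From electronic energy to the zero-point-corrected energy the cyclopropyl member's barrier moves by +1.4 kcal/mol and the trifluoromethyl member's by +1.6 kcal/mol; the trifluoromethyl member's barrier less the cyclopropyl member's makes a gap of -3.2 kcal/mol before the change and of -3.0 kcal/mol after, a move of 0.2 kcal/mol.

Taking the counted pairs of the class together, 161 pairs of 208 reactions, barriers move by 1.6 kcal/mol in the median, gaps by 0.2 kcal/mol, each taken without its sign; in eight of ten pairs the gap moves by 0.4 kcal/mol at most; the order that is called in electronic energy, in 97 pairs, stands in the zero-point-corrected energy in 88, is turned round in none and is too close to call in 9; this pair is among those counted.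

If a further pair of this class is in question, the gap in electronic energy stands for the gap in the zero-point-corrected energy, give or take 0.4 kcal/mol in eight cases of ten; the barriers themselves move at least twice as far: 1.6 kcal/mol in the median against 0.2 kcal/mol; none of these numbers says how accurate the harmonic treatment is.

Worked on this pair: a move of 0.2 kcal/mol, within the allowance of 0.4 kcal/mol; the order of the two holds, with the trifluoromethyl member the lower in electronic energy as in the zero-point-corrected energy.

How often such an estimate holds was counted on some computed cases of the class; for further cases it may hold less often.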